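What changes in this cycloaddition when the methyl group on the alkyne is swapped for a 2-thienyl ring?

Let us begin with the drawings and take them slowly. With the 2-thienyl ring the reaction is `CO[c:8]1c(=O)o[cH:7][cH:3][cH:2]1.c1csc([C:5]#[CH:6])c1>>CO[C@@:8]12C(=O)O[C@@H:7]([CH:3]=[CH:2]1)[CH:6]=[C:5]2c1cccs1`, and with the methyl group it is `CO[c:8]1c(=O)o[cH:7][cH:3][cH:2]1.C[C:5]#[CH:6]>>CO[C@:8]12C(=O)O[C@H:7]([CH:3]=[CH:2]1)[CH:6]=[C:5]2C`. Both start from `CO[c:8]1[cH:2][cH:3][cH:7]oc1=O`. Its C8 carries the methoxy group and stands next to the carbonyl carbon, while C7 carries a hydrogen and is bonded to the ring oxygen. On the alkyne, C6 is the end that carries a hydrogen, and C5 carries the group that varies. Two bonds form, C8-C5 and C7-C6. The changed group therefore sits directly on an atom that gains a bond, and the partner of that atom is the methoxy-bearing C8.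

Before any number, here is what one would expect from the structures alone. The forecaster reasoned that a methyl group would be a weak donor with no conjugation to the forming bond. It reasoned that the 2-thienyl ring would conjugate with the triple bond and extend its pi system. The forecaster expected the 2-thienyl member to have the lower barrier, and it guessed a size for the gap between the two members.

What follows is electronic energy at ωB97M-V/def2-TZVP on geometries from B3LYP-D3(BJ)/def2-SVP in the gas phase wherever nothing else is named, with each barrier counted from the separated molecules. The blind forecast that the 2-thienyl member would have the lower barrier holds: the barrier in electronic energy above the separated molecules at ωB97M-V/def2-TZVP//B3LYP-D3(BJ)/def2-SVP in the gas phase for the 2-thienyl member, 20.3 kcal/mol, is lower than that for the methyl member, 23.3 kcal/mol. On the size of the gap, the blind forecast of 3.0 kcal/mol for the gap by which the 2-thienyl member would lie below the other, both barriers taken in electronic energy above the separated molecules at ωB97M-V/def2-TZVP//B3LYP-D3(BJ)/def2-SVP in the gas phase, came out exactly right, which counts as a hit. In the calculation, the barrier in electronic energy above the separated molecules at ωB97M-V/def2-TZVP//B3LYP-D3(BJ)/def2-SVP in the gas phase of the 2-thienyl member lies 3.0 kcal/mol below that of the methyl member.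

That is the energy; now let us look inside each transition state, one member at a time. The charges are IAO charges and the bond orders are of Wiberg's kind, in the IAO basis, at B3LYP-D3(BJ)/def2-SVP. The changed group stands on C5, and the bond to ask about is C8-C5, beside its companion C7-C6. How far has each come? At the transition state of the 2-thienyl member, C7-C6 is further along than C8-C5. Turning to the methyl group, C7-C6 is further along than C8-C5 at the transition state of the methyl member.

How evenly do the two bonds change in each case? The synchronicity at the transition state of the methyl member, 0.65, is larger than that at the transition state of the 2-thienyl member, 0.47. Where on the path do the two saddle points stand? The transition state is early in both members. Several quantities can be taken at once: the two members are about the same in the mean share of their change in bond order that the two forming bonds have made, the charge on C8 and the charge on C7, all at the transition state.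

Now look at the two alkyne carbons. The charge on C5 at the transition state of the methyl member, 0.00 e, is more positive than that at the transition state of the 2-thienyl member, -0.03 e, and the charge on C6 at the transition state of the methyl member, -0.23 e, is more negative than that at the transition state of the 2-thienyl member, -0.20 e.

And where does the step end, once both bonds stand and the new ring is closed? The reaction energy in electronic energy between the separate, relaxed molecules of the two sides at ωB97M-V/def2-TZVP//B3LYP-D3(BJ)/def2-SVP in the gas phase for the methyl member, -36.6 kcal/mol, and that for the 2-thienyl member, -36.8 kcal/mol, are about the same.

Finally, weigh this pair of barriers for yourself: the barrier in electronic energy above the separated molecules at B3LYP-D3(BJ)/def2-SVP in the gas phase for the 2-thienyl member, 11.7 kcal/mol, is lower than that for the methyl member, 17.5 kcal/mol.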